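Which bonds have to be made and which have to be broken in `C/C(C1CCC1)=[C:5]1/[CH2:3][C:9](=O)[O:6]1>>CC(C1CCC1)=[C:5]=[CH2:3].O=[C:9]=[O:6]`? As drawn, from left to right, this step is a loss of carbon dioxide from a 4-alkylidene beta-lactone to an allene. Start with the reactant, `C/C(=[C:5]1/[CH2:3][C:9](=O)[O:6]1)C1CCC1`, and you find a four-membered lactone ring of one oxygen and three carbons. Its members run C5, C3, C9, O6 and back to C5. What has to go? C3-C9 breaks, and O6-C5 breaks. What is new on the product side? C3-C5 rises to a double bond, and C9-O6 rises to a double bond. Now look at what sits at these atoms. In the reactant, C5 carries a double bond to a carbon outside the ring, and that carbon bears a methyl group and a cyclobutyl group. C3 is a methylene group with two hydrogens. C9 is the carbonyl carbon, with a second oxygen double-bonded to it beside O6. And what do you have on the right? One product is the allene `[CH2:3]=[C:5]=C(C)C1CCC1`, where C5 stands in the middle of a three-carbon chain with a double bond to each neighbour. C3 is its methylene end, and the methyl and cyclobutyl groups share the other end. The second product is carbon dioxide, `O=[C:9]=[O:6]`, where C9 has O6 and the carbonyl oxygen of the lactone, each by a double bond. One set of geometries, optimised at B3LYP-D3(BJ)/def2-SVP, serves both levels; the comparison is of electronic energies in the gas phase; a reaction energy is the difference between the separate, relaxed molecules of the two sides. At B3LYP/def2-SVP this step's reaction energy is -2.8 kcal/mol; at B3LYP-D3(BJ)/def2-SVP it is 0.7 kcal/mol; the shift is +3.5 kcal/mol; so the reaction energy changes sign with the level. For this class (60 counted steps), the shift has a median of +3.3 kcal/mol, eight of ten from +2.9 kcal/mol to +4.5 kcal/mol; among those counted, this step lies inside that span. For a further step of this class, add 3.3 kcal/mol to its reaction energy at B3LYP/def2-SVP to estimate the one at B3LYP-D3(BJ)/def2-SVP, with a margin of 1.2 kcal/mol, that span's farthest reach from its median; such a margin covers the move from one level to the other and says nothing of the error left at the second. For this step the rule yields -2.8 kcal/mol plus 3.3 kcal/mol, that is 0.5 kcal/mol; the value computed at B3LYP-D3(BJ)/def2-SVP is 0.7 kcal/mol; the difference, 0.2 kcal/mol, is inside the margin.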